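`FC(F)(F)c1cccc([C:4]2=[CH:5][CH2:8]O[CH2:9]2)c1`

A: Start with the ring. C4 carries the aryl group, a benzene ring with a trifluoromethyl group in the meta position, and C4 is doubly bonded to C5. C8 stands next to C5, C9 stands next to C4, and both are methylene carbons bonded to the ring oxygen. H8 sits on C8 and H9 on C9.

B: Write out the step.

A: As drawn, it runs `FC(F)(F)c1cccc([C:4]2=[CH:5][CH2:8]O[CH2:9]2)c1>>FC(F)(F)c1cccc(-[c:4]2[cH:5][cH:8]o[cH:9]2)c1.[H][H]`.

B: Which bonds change?

A: H8-H9 forms, while H8-C8 and C9-H9 break. C8-C5 rises to a double bond, C4-C9 rises to a double bond, and C5-C4 drops to a single bond. The ring keeps its five atoms, four carbons and one oxygen. As drawn, from left to right, this step is a loss of dihydrogen from a five-membered ring (a 1,4-elimination across the ring).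

B: Where does the geometry come from?

A: The saddle point and the minima on both sides were optimised at B3LYP-D3(BJ)/def2-SVP. Every other level here is a single point on those geometries.

B: Then two questions stay open. How far does each single point differ from the level of the optimisation? And what barrier does each one give?

A: We need the convention before any number. Energies are given in electronic energy at B3LYP-D3(BJ)/def2-SVP in the gas phase, unless something else is named, and a barrier is counted from the reactant at its lowest located minimum.

B: Shifts come first, one functional after another. What happens when the dispersion term is taken away from the same basis set?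

A: Set against B3LYP-D3(BJ)/def2-SVP, B3LYP/def2-SVP//B3LYP-D3(BJ)/def2-SVP raises the barrier, counted from the reactant at its lowest located minimum, by 1.2 kcal/mol, both in electronic energy in the gas phase.

B: And with another functional on that basis set?

A: Set against B3LYP-D3(BJ)/def2-SVP, ωB97X-D/def2-SVP//B3LYP-D3(BJ)/def2-SVP raises the barrier, counted from the reactant at its lowest located minimum, by 3.0 kcal/mol, both in electronic energy in the gas phase.

B: The same functional on the other basis set?

A: Set against B3LYP-D3(BJ)/def2-SVP, ωB97X-D/6-311+G(d,p)//B3LYP-D3(BJ)/def2-SVP raises the barrier, counted from the reactant at its lowest located minimum, by 4.2 kcal/mol, both in electronic energy in the gas phase.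

B: And the remaining single point?

A: Set against B3LYP-D3(BJ)/def2-SVP, M06-2X/def2-TZVP//B3LYP-D3(BJ)/def2-SVP raises the barrier, counted from the reactant at its lowest located minimum, by 4.4 kcal/mol, both in electronic energy in the gas phase.

B: Now the barriers themselves, in that order, starting from the level of the geometry.

A: Breaking H8-C8 and C9-H9 in this step meets a barrier in electronic energy above the reactant at its lowest located minimum at B3LYP-D3(BJ)/def2-SVP in the gas phase that comes to 51.4 kcal/mol. The first single point gives a barrier in electronic energy above the reactant at its lowest located minimum at B3LYP/def2-SVP//B3LYP-D3(BJ)/def2-SVP in the gas phase that comes to 52.6 kcal/mol. The second gives a barrier in electronic energy above the reactant at its lowest located minimum at ωB97X-D/def2-SVP//B3LYP-D3(BJ)/def2-SVP in the gas phase that comes to 54.4 kcal/mol. The third gives a barrier in electronic energy above the reactant at its lowest located minimum at ωB97X-D/6-311+G(d,p)//B3LYP-D3(BJ)/def2-SVP in the gas phase that comes to 55.6 kcal/mol. The fourth gives a barrier in electronic energy above the reactant at its lowest located minimum at M06-2X/def2-TZVP//B3LYP-D3(BJ)/def2-SVP in the gas phase that comes to 55.8 kcal/mol.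

B: What about the two sides of the step, the aryl ring product with its released dihydrogen set against the reactant?

A: Taking the same order, the step carries a reaction energy of 13.5 kcal/mol in electronic energy between the separate, relaxed molecules of the two sides at B3LYP-D3(BJ)/def2-SVP in the gas phase. The first single point gives a reaction energy of 12.0 kcal/mol in electronic energy between the separate, relaxed molecules of the two sides at B3LYP/def2-SVP//B3LYP-D3(BJ)/def2-SVP in the gas phase. The second gives a reaction energy of 15.9 kcal/mol in electronic energy between the separate, relaxed molecules of the two sides at ωB97X-D/def2-SVP//B3LYP-D3(BJ)/def2-SVP in the gas phase. The third gives a reaction energy of 16.4 kcal/mol in electronic energy between the separate, relaxed molecules of the two sides at ωB97X-D/6-311+G(d,p)//B3LYP-D3(BJ)/def2-SVP in the gas phase. The fourth gives a reaction energy of 14.1 kcal/mol in electronic energy between the separate, relaxed molecules of the two sides at M06-2X/def2-TZVP//B3LYP-D3(BJ)/def2-SVP in the gas phase.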